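Which bonds change in the step `C[C:1]1=[CH:8][C@@H:5](C2OCCO2)[O:4]1>>C[C:1](/[CH:8]=[CH:5]/C1OCCO1)=[O:4]`, and what does its computed barrier say for a further step of the same class? O4-C5 is the one bond to be broken, and none has to be made. The step drawn here, read from left to right, is a four-electron ring opening of a 2H-oxete. The reactant is a four-membered ring of three carbons and one oxygen, with a double bond between C1 and C8. C1 carries a methyl group and is bonded to O4. C8 carries one hydrogen. C5 is a stereocentre: it is bonded to O4 and C8, and it carries one hydrogen and a dioxolane ring, five-membered with two oxygens, joined through the carbon between those oxygens. The product is an open-chain ketone. O4-C1 rises to a double bond, and O4 is the carbonyl oxygen on C1. C1-C8 drops to a single bond. C8-C5 rises to a double bond, across which C1 and the dioxolane ring stand trans as drawn. C5 is no stereocentre in the product. Every barrier here is an electronic energy at B3LYP-D3(BJ)/def2-SVP; the geometries are those optimised in the gas phase, and a solvent model enters by single-point energies on them; each barrier stands above the reactant at its lowest located minimum. This step's barrier stands at 24.9 kcal/mol in a conductor-like polarizable continuum model of acetonitrile and at 25.1 kcal/mol in the SMD (solvation model based on density) continuum model of acetonitrile; that makes a shift of +0.2 kcal/mol. In the class as counted, 318 steps, the median of the shifts is +0.3 kcal/mol, and +0.1 kcal/mol to +0.5 kcal/mol is the span of eight in ten; this step, itself counted, lies within that span. When a further step of the class is taken up, the barrier in the conductor-like model of acetonitrile plus 0.3 kcal/mol serves as the estimate of the one in the SMD model of acetonitrile, in most cases within 0.2 kcal/mol (so far does the span reach from its median); the margin takes up the spread of the shift: how near a continuum model comes to a real solvent is another matter; more than half of the median shift is margin here (0.2 kcal/mol of 0.3 kcal/mol): the direction carries to a further step, the size much less so. Worked through for this step, 24.9 kcal/mol plus 0.3 kcal/mol equals 25.2 kcal/mol; in the SMD model of acetonitrile the calculation finds 25.1 kcal/mol; the gap, 0.1 kcal/mol, lies inside the margin; with nothing added the gap would be 0.2 kcal/mol.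

How often such an estimate holds was counted on some computed cases of the class; for further cases it may hold less often.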